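Notes to self on what "the barrier" means for this cycloaddition. Start with the drawings. The three-atom partner is `Br[C:1]#[N+:5][O-:9]`: C1 carries a bromine, N5 sits in the middle with a formal positive charge, and O9 at the end has the negative one. The other partner is `COC(=O)[C:6]#[C:3]C(F)(F)F`: an alkyne with the methyl ester group on C6 and the trifluoromethyl group on C3. In the product `COC(=O)[c:6]1[c:1](Br)[n:5][o:9][c:3]1C(F)(F)F` the bonds C1-C6 and O9-C3 are new bonds, and the reacting atoms at the transition state form a ring of five atoms.

What would one say from the structures alone? The forecaster reasoned that pi bonds of both partners are traded for two sigma bonds, and that the flat ring of the product would add stabilisation of its own. It reasoned that the bromine, the ester and the trifluoromethyl group should all sit comfortably on that ring, so the energy release was expected to be large. For the climb, the forecaster argued that the two groups on the alkyne should lower its empty orbital and suit the oxygen end of the dipole. The forecaster thought the bromine might weaken that match somewhat, but that it would keep the dipole compact. The forecaster judged that the given orientation should spread the partial charges acceptably.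

Convention before any number: unless something else is named, an energy here is an electronic energy at ωB97M-V/def2-TZVP on geometries from B3LYP-D3(BJ)/def2-SVP in the gas phase, and a barrier is counted from the separated molecules. For the saddle point the calculation finds an 8.0 kcal/mol barrier in electronic energy above the separated molecules at ωB97M-V/def2-TZVP//B3LYP-D3(BJ)/def2-SVP in the gas phase. The blind forecast of 11.0 kcal/mol for the barrier in electronic energy above the separated molecules at ωB97M-V/def2-TZVP//B3LYP-D3(BJ)/def2-SVP in the gas phase was 3.0 kcal/mol too high. The other side of the step comes with a reaction energy of -94.5 kcal/mol in electronic energy between the separate, relaxed molecules of the two sides at ωB97M-V/def2-TZVP//B3LYP-D3(BJ)/def2-SVP in the gas phase. On that reaction energy, the blind forecast of -68.0 kcal/mol for the reaction energy in electronic energy between the separate, relaxed molecules of the two sides at ωB97M-V/def2-TZVP//B3LYP-D3(BJ)/def2-SVP in the gas phase was 26.5 kcal/mol too high.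

Now the same saddle point in the other kinds of energy. Zero-point energy is the vibrational energy that a molecule keeps even in its lowest state, summed over its modes. With it included, going from electronic energy to electronic energy with zero-point energy at B3LYP-D3(BJ)/def2-SVP in the gas phase moves the barrier, counted from the separated molecules, by 0.4 kcal/mol, which counts as about the same. Then the enthalpy: going from electronic energy to enthalpy at B3LYP-D3(BJ)/def2-SVP in the gas phase moves the barrier, counted from the separated molecules, by 0.2 kcal/mol, which counts as about the same. The free energy is a different matter: going from electronic energy to free energy (harmonic, 1 atm) at B3LYP-D3(BJ)/def2-SVP in the gas phase raises the barrier, counted from the separated molecules, by 13.8 kcal/mol, and the result is a 21.9 kcal/mol barrier in free energy (harmonic, 1 atm) above the separated molecules at ωB97M-V/def2-TZVP//B3LYP-D3(BJ)/def2-SVP in the gas phase. Treating the low modes after Grimme gives a 21.6 kcal/mol barrier in free energy (low modes after Grimme, 1 atm) above the separated molecules at ωB97M-V/def2-TZVP//B3LYP-D3(BJ)/def2-SVP in the gas phase. Then comes the standard state, where the same treatment of the low modes yields a 19.7 kcal/mol barrier in free energy (low modes after Grimme, 1 M) above the separated molecules at ωB97M-V/def2-TZVP//B3LYP-D3(BJ)/def2-SVP in the gas phase.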